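Take molecule A, `c1(F)c[cH:5][c:8]([c:2](c1)Cl)-[c:1]1[c:3](ccc[cH:4]1)/[CH:7]=N/NCCN1CCC[C@H](C(=O)O)C1`. Starting at the carboxylic acid on its piperidine ring, the walk passes through the ring nitrogen, along an ethylene chain and through a hydrazone link whose carbon carries H7, and arrives at C3 of a benzene ring. C1 of that ring holds the moving bond, C1-C8, which leads to a chlorofluorophenyl ring. Both geometries and energies were obtained with OrbMol v2, a neural network potential. Of the four atoms beside the axis of molecule A, C3 bears an alkene or imine carbon, C4 bears a hydrogen, C2 bears a chlorine and C5 bears a hydrogen. Going through the plane brings C3 of molecule A past C5 and C4 past C2.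

Molecule B, `[cH:10]1cc(c[c:17](Cl)[c:15]1-[c:14]1[n:11]n(c[c:16]1/[CH:9]=C1\SC(N(CCCn2ccc3ccccc23)C1=O)=O)-c1ccccc1)Cl`, opens at an indole whose nitrogen carries a propyl chain to the nitrogen of a thiazolidinedione ring. An exocyclic alkene leads from that ring through C9, which carries H9, to C16 of a pyrazole with a phenyl group on its other ring nitrogen. C14 of the pyrazole is joined through C14-C15 to a dichlorophenyl ring. Next to the axis of molecule B, C16 bears an alkene or imine carbon, N11 is bare, C17 bears a chlorine and C10 bears a hydrogen. In the flat form of molecule B C16 lines up with C10, and N11 with C17.

Molecule C, `N(C[C@@H]1CNC[C@@H](C1)C(=O)O)/N=[CH:26]/[c:21]1[c:18](-[c:22]2[cH:20]ccc[c:19]2Cl)[cH:25]cs1`, again opens at a carboxylic acid on a piperidine ring, here with a free ring nitrogen. A ring carbon carries a methylene group, and from it a hydrazone link runs through C26, which holds H26, to C21 of a thiophene. C18, the ring neighbour of C21, is joined through C18-C22 to a chlorophenyl ring. Next to the axis of molecule C, C21 bears an alkene or imine carbon, C25 bears a hydrogen, C19 bears a chlorine and C20 bears a hydrogen. In the flat form of molecule C C21 lines up with C20, and C25 with C19. Each shows a turn about the bond linking two aromatic rings, through the plane.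

How do the barriers rank? Values are gas-phase electronic energy, measured from the starting form. The path through the benzene-to-aryl axis crosses a saddle point 19.8 kcal/mol above the start for molecule A. One starting conformer of each molecule was followed. The twist of one ring against the other of molecule A moves from about 80° through 3° at the top of the barrier to about 75°. Where C3 of molecule A passes C5, H7···H5 closes to 1.93 Å at the top of the barrier. The end of molecule A lies at 0.4 kcal/mol against the start, which counts as level. The potential stands in for ωB97M-V with def2-TZVPD.

The path about the pyrazole-to-aryl axis passes over a saddle point 6.7 kcal/mol above the start for molecule B. The twist of one ring against the other of molecule B moves from about 55° through 9° at the top of the barrier to about 60°. A turn about C9-C16 of molecule B comes with the motion. On the edge where C16 of molecule B faces C10, the closest contact at the top of the barrier is H9···H10 at 1.93 Å. The end of molecule B lies at 0.0 kcal/mol against the start, which counts as level.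

The path about the thiophene-to-aryl axis requires a climb of 12.6 kcal/mol to the saddle point for molecule C. The angle between the two ring planes of molecule C is about 60° in the starting form, 6° at the top of the barrier and about 60° in the final form. The group joined through C26-C21 of molecule C turns as well. On the edge where C21 of molecule C faces C20, the closest contact at the top of the barrier is H26···H20 at 1.97 Å. End minus start of molecule C is 0.0 kcal/mol, too little to call one the lower. Each molecule has a single located saddle point here, and more may exist.

Placing the saddle points in sequence gives the ranking. The barriers rise in the order molecule B, molecule C, molecule A. The benzene, pyrazole and thiophene rings also carry different side chains and have different ring atoms. These are different molecules, so a gap in barrier need not come from the axis alone.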